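Student: In `C=C1CN(C)C(C)N1`, a ring opens and a hydrogen moves in the same step; how do I follow that along the path, and where does the top of it lie?

Tutor: Begin with what the drawing shows. With labels the reactant is `C=C1C[N:2](C)[CH:4](C)[NH:1]1`. It is a five-membered ring that holds two nitrogens, a methylene group and a carbon that carries a methylene end outside the ring. C4 stands between the two nitrogens. It carries a methyl group and the hydrogen H4. N2 carries a methyl group of its own and is joined on its other side to the ring methylene group. N1 carries a hydrogen and is joined to the carbon with the outer double bond.

Now the product, `C=C(C[NH:2]C)/[NH+:1]=[C-:4]/C`. The ring is gone and the chain is open. The former H4 stands on N2, which is now an amine nitrogen with a methyl group. C4 keeps its methyl group and is drawn with a negative formal charge, beside N1 with a positive one, and the two are drawn with a double bond. So three bonds change as drawn. C4-N2 breaks, C4-H4 breaks, and N2-H4 forms. The atoms C4, N2 and H4 make up a ring of three at the transition state, and N1 stands outside that ring.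

That leaves open questions. Do the three bonds change together or one after the other? Where on the path does the transition state lie? How high is it?

Two conventions before any number: bond orders are Wiberg bond orders in the IAO basis, and unless something else is named, an energy here is an electronic energy at B3LYP-D3(BJ)/def2-SVP in the gas phase, and a barrier is counted from the minimum at the reactant end of the path.

Walk from the reactant end and look at the distance between C4 and N2, and at where H4 stands; at 24% of the stretch of the path in which the bonds change the electronic energy at B3LYP-D3(BJ)/def2-SVP in the gas phase is 48.0 kcal/mol above the minimum at the reactant end of the path, with N2-H4 at 2.26 Å (bond order 0.01), C4-H4 at 1.09 Å (0.93), C4-N2 at 2.14 Å (0.63).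

What of the order of the ring bond and the bond to hydrogen at C4? In the calculation along the path C4-H4 lags behind C4-N2. For the two bonds that H4 takes part in, along the path C4-H4 and N2-H4 change together.

Next, the place of the top: the transition state lies at 56% of the stretch of the path in which the bonds change.

Beyond the top, look again at H4 and ask which of its two neighbours holds it; at 75% of the stretch of the path in which the bonds change the electronic energy at B3LYP-D3(BJ)/def2-SVP in the gas phase is 54.1 kcal/mol above the minimum at the reactant end of the path, with N2-H4 at 1.04 Å (bond order 0.77), C4-H4 at 1.79 Å (0.15), C4-N2 at 2.63 Å (0.12).

Now the height. The path's own top corresponds to a barrier of 65.8 kcal/mol in electronic energy above the minimum at the reactant end of the path at B3LYP-D3(BJ)/def2-SVP in the gas phase. On the same geometries, the second level of theory yields a barrier of 72.6 kcal/mol in electronic energy above the minimum at the reactant end of the path at ωB97M-V/def2-TZVP//B3LYP-D3(BJ)/def2-SVP in the gas phase.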